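Notes to self on the ethynyl shift in `C#[C:9]/[N+:7]([C-:3]=C)=[C:2](/C)O`. The forecaster thought at once of a shift of the ethynyl group from the positive nitrogen to the neighbouring carbanion carbon. That much can be read off the drawing. N7 carries the formal plus charge and three carbon neighbours: C9 of the ethynyl group, C3 with its formal minus charge and its methylene end, and C2 with a methyl and a hydroxyl group. In the product `C#[C:9][C:3](=C)/[N:7]=[C:2](\C)O` both formal charges are gone. C3-C9 forms, N7-C9 breaks, and the three reacting atoms make a ring of three at the saddle point.

The reasoning toward the barrier went like this. The forecaster reasoned that C9 would have to bridge N7 and C3 at once. It thought the alkynyl group should migrate well, because its linear carbon could bond to both ends while its pi system could take up some carbanion density. Against that, the forecaster argued that cutting a strong bond between a cationic nitrogen and an alkynyl carbon would cost energy before the new carbon-carbon bond could pay back. From these two sides the forecaster inferred its value for the barrier.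

On geometry, the forecaster expected the loss of both charges to release a lot of energy. It reasoned that N7-C9 should therefore be stretched only part of the way, and that C3-C9 should still be long at the saddle point. With both partial bonds present in the bridge, the forecaster judged the transition state to be central.

Now the calculation, starting with geometry. For the new bond the calculation gives C3-C9 at 1.81 Å at the transition state, against C3-C9 at 1.44 Å at the product end of the path. On this length: the blind forecast of 2.10 Å for C3-C9 at the transition state came out 0.29 Å too long. For the bond to nitrogen the calculation gives N7-C9 at 1.37 Å at the reactant end of the path and N7-C9 at 1.38 Å at the transition state. On this length: the forecast of 1.85 Å for N7-C9 came out 0.47 Å too long.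

How far have the bonds come in electronic terms? A convention for later reference: by bond order is meant the Wiberg bond order in the IAO basis, by charge the IAO charge, at B3LYP-D3(BJ)/def2-SVP. The calculation finds C3-C9 with a bond order of 0.48 at the transition state and N7-C9 with a bond order of 0.98. Expressed as progress, C3-C9 stands at 42% of its change in bond order, while N7-C9 stands at 10% of its change in bond order. As for the sequence, along the path N7-C9 lags behind C3-C9, and the path runs in two stages through a single transition state, with no minimum between them. The charge on the carbanion carbon goes along with this: the calculation gives -0.33 e on C3 at the reactant end of the path and -0.11 e on C3 at the transition state. The third bond to keep in mind is the one from nitrogen to the carbon bearing the hydroxyl group, and the calculation has C2-N7 with a bond order of 1.46.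

For the average, the two forming and breaking bonds have made 26% of their change in bond order on average. On the position of the saddle point: the blind forecast that the transition state would be central does not hold: the transition state is early.

Energies come next. The convention for them: energies are given in electronic energy at ωB97M-V/def2-TZVP//B3LYP-D3(BJ)/def2-SVP in the gas phase, unless something else is named, and a barrier is counted from the minimum at the reactant end of the path. Between the two ends the calculation gives a -68.3 kcal/mol reaction energy in electronic energy between the minima at the two ends of the path at ωB97M-V/def2-TZVP//B3LYP-D3(BJ)/def2-SVP in the gas phase. For the climb to the three-membered arrangement the calculation gives a barrier of 29.8 kcal/mol in electronic energy above the minimum at the reactant end of the path at ωB97M-V/def2-TZVP//B3LYP-D3(BJ)/def2-SVP in the gas phase. On this height: the blind forecast of 27.0 kcal/mol for the barrier in electronic energy above the minimum at the reactant end of the path at ωB97M-V/def2-TZVP//B3LYP-D3(BJ)/def2-SVP in the gas phase came out 2.8 kcal/mol too low.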